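The 2-furyl member: `C[N+:2]([B-:3](F)(F)[CH2:9][C:8](c1ccco1)=[CH2:1])=[CH2:4]>>C[N:2]([B:3](F)F)[CH2:4][CH2:1][C:8](c1ccco1)=[CH2:9]`. The methyl member: `C[C:8](=[CH2:1])[CH2:9][B-:3](F)(F)[N+:2](C)=[CH2:4]>>C[C:8]([CH2:1][CH2:4][N:2](C)[B:3](F)F)=[CH2:9]`.

Taken from left to right as drawn, each of the two reactions is a transfer of the allyl group from boron to the imine carbon within the adduct of an allylborane with an imine, over a ring of six, giving an aminoborane.

Both reactions share one core: the same labelled atoms, the same bond changes, and one varied group, on C8. On the left-hand side of each stands the adduct. B3 is bonded to N2 and to C9, with a formal minus charge on B3 and a formal plus charge on N2, and N2 is double-bonded to C4. B3 carries the allyl unit at C9, with C8 next to it and the double bond between C8 and C1. On the right-hand side stands the uncharged aminoborane, with the chain N2, C4, C1, C8 in that order and C9 as a terminal methylene double-bonded to C8. C1-C4 forms and C9-B3 breaks. C8-C9 rises to a double bond, and C1-C8 and N2-C4 each drop to a single bond. The formal charges on B3 and N2 are gone. In the 2-furyl member, C8 carries a 2-furyl group, a five-membered ring with one oxygen, attached through a ring carbon. In the methyl member, C8 carries a methyl group. On both sides this group sits on C8, an atom whose bonds change, next to C1 and C9.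

The four reaction energies are electronic energies, computed for the gas phase; the structures of reactants and products were optimised once, at B3LYP-D3(BJ)/def2-SVP, and both levels use them; both reaction energies are defined alike: the difference between the reactant and the product, each at its lowest located minimum, with the left-hand side subtracted; two reaction energies within 1.0 kcal/mol of each other are too close to call; otherwise the more negative one is named as the lower.

Taken at M06-2X/def2-TZVP, the reaction energy is -24.0 kcal/mol in the 2-furyl member's case and -25.1 kcal/mol in the methyl member's; the methyl member's reaction energy is the lower of the two, by 1.1 kcal/mol.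

At ωB97M-V/def2-TZVP the reaction energy of the 2-furyl member is -24.0 kcal/mol and that of the methyl member -24.7 kcal/mol: a difference of 0.7 kcal/mol, too close to call.

The difference, the methyl member's reaction energy less the 2-furyl member's, is what a formal exchange would cost or give: the methyl member's reaction forwards together with the 2-furyl member's backwards.

On going from M06-2X/def2-TZVP to ωB97M-V/def2-TZVP the reaction energy of the 2-furyl member shifts by 0.0 kcal/mol, the one of the methyl member by +0.4 kcal/mol; with its sign, the difference is -1.1 kcal/mol before and -0.7 kcal/mol after the change, 0.4 kcal/mol apart.

The count for this class covers 182 pairs built from 134 reactions: one reaction energy shifts by 0.3 kcal/mol and a pair's difference by 0.2 kcal/mol (median sizes); in eight pairs out of ten the difference changes by 0.3 kcal/mol at most; 128 pairs can be ranked at M06-2X/def2-TZVP, and at ωB97M-V/def2-TZVP the ranking is unchanged in 113, reversed in none and lost, as too close, in 15; this pair is one of the pairs counted for the class.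

Given a further pair from this class, the difference at M06-2X/def2-TZVP serves as the estimate at ωB97M-V/def2-TZVP, to within 0.3 kcal/mol eight times out of ten; the lower member stays the lower in 113 of 128 pairs that can be ranked; for a single reaction energy the median shift is 0.3 kcal/mol: above a difference's 0.2 kcal/mol, yet under twice that; the counts compare one setting with the other and give no verdict on either level.

Held against that rule, this pair's difference changes by 0.4 kcal/mol, outside the rule's 0.3 kcal/mol; and a ranking is possible at M06-2X/def2-TZVP (the methyl member lower) but not at ωB97M-V/def2-TZVP.

How often such an estimate holds was counted on some computed cases of the class; for further cases it may hold less often.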